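The molecule `[CH2:7]=[S:2]` has a sulfur atom, S2, doubly bonded to a methylene carbon, C7. It meets two peroxy acids, `[O:1]=[C:9]([O:10][OH:5])c1ccc(Cl)cc1` and `C[C:9](=[O:1])[O:10][OH:5]`. Each has a carbonyl carbon, C9, bonded to the carbonyl oxygen O1 and to O10; O10 carries O5, and O5 carries the hydrogen H5. The two differ in the group on C9 alone: a 4-chlorophenyl ring in one member, a methyl group in the other. For the 4-chlorophenyl member the reaction as drawn is `[CH2:7]=[S:2].Clc1ccc([C:9](=[O:1])[O:10][OH:5])cc1>>[CH2:7]=[S:2]=[O:5].Clc1ccc([C:9]([OH:1])=[O:10])cc1`. Two bonds form, S2-O5 and H5-O1, and two bonds break, O5-H5 and O5-O10. C9-O1 drops to a single bond, and O10-C9 rises to a double bond. The group that varies gains and loses no bond itself; it stands on C9, the atom next to O1 and O10.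

The forecaster pictured the sulfur as the nucleophile and O5 as the electrophilic site. It reasoned that a methyl group would donate electrons and make the departing carboxylate-like fragment a poorer acceptor of charge. The forecaster argued that a ring with a chlorine in the para position would withdraw charge, and that this would leave O5 more electron-poor. The forecaster expected the 4-chlorophenyl member to have the lower barrier. It expected the effect to weaken on the way through C9 and two oxygens. It guessed a figure for the gap from that.

The level here is ωB97M-V/def2-TZVP//B3LYP-D3(BJ)/def2-SVP in the gas phase and the kind of energy electronic energy, save where another is named; a barrier is measured from the separated molecules. For the direction of the effect, the blind forecast that the 4-chlorophenyl member would have the lower barrier holds: the barrier in electronic energy above the separated molecules at ωB97M-V/def2-TZVP//B3LYP-D3(BJ)/def2-SVP in the gas phase for the 4-chlorophenyl member, 17.8 kcal/mol, is lower than that for the methyl member, 19.9 kcal/mol. The blind forecast of 1.5 kcal/mol for the gap by which the 4-chlorophenyl member would lie below the other, both barriers taken in electronic energy above the separated molecules at ωB97M-V/def2-TZVP//B3LYP-D3(BJ)/def2-SVP in the gas phase, came out 0.6 kcal/mol too small, which counts as a hit. In the calculation, the barrier in electronic energy above the separated molecules at ωB97M-V/def2-TZVP//B3LYP-D3(BJ)/def2-SVP in the gas phase of the methyl member lies 2.1 kcal/mol above that of the 4-chlorophenyl member.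

The transition states come next. Bond orders are Wiberg bond orders in the IAO basis and charges are IAO charges, at B3LYP-D3(BJ)/def2-SVP. The transition state is early in both members. O10 is bonded to C9, and O5-O10 is the bond to ask about now. At the transition state of the 4-chlorophenyl member, H5-O1 is less advanced than O5-O10, and at the transition state of the methyl member, H5-O1 is less advanced than O5-O10. Set against the other breaking bond, at the transition state of the 4-chlorophenyl member, O5-O10 is further along than O5-H5, and O5-O10 is further along than O5-H5 at the transition state of the methyl member. S2-O5 is the remaining forming bond, at the far end of the chain from the group on C9. S2-O5 is further along than H5-O1 at the transition state of the 4-chlorophenyl member, and at the transition state of the methyl member, S2-O5 is further along than H5-O1. Beside O5-H5, the picture reads in the same terms: at the transition state of the 4-chlorophenyl member, S2-O5 is further along than O5-H5, and at the transition state of the methyl member, S2-O5 is further along than O5-H5. The two members are about the same in the share of its change in bond order that S2-O5 has made, the share of its change in bond order that H5-O1 has made, the share of its change in bond order that O5-H5 has made, the share of its change in bond order that O5-O10 has made, the charge on S2, the charge on O5, the charge on H5, the charge on O10 and the charge on O1, all at the transition state.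

For the end of the step, the reaction energy in electronic energy between the separate, relaxed molecules of the two sides at ωB97M-V/def2-TZVP//B3LYP-D3(BJ)/def2-SVP in the gas phase for the methyl member, -53.4 kcal/mol, is higher than that for the 4-chlorophenyl member, -54.5 kcal/mol. Taken at the level of the optimised geometries, the barrier in electronic energy above the separated molecules at B3LYP-D3(BJ)/def2-SVP in the gas phase for the 4-chlorophenyl member, 8.4 kcal/mol, is lower than that for the methyl member, 9.7 kcal/mol.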